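In `CO/[CH:6]=[CH:5]/[CH:7]=[CH2:1].O=C1C=C(F)C(=O)[CH:3]=[CH:2]1>>CO[C@H:6]1[CH:5]=[CH:7][CH2:1][C@H:3]2C(=O)C(F)=CC(=O)[C@@H:2]12`, the methoxy group sits on C6 and C1 is a methylene end. C2 and C3 each stand next to a ring carbonyl carbon, and the fluorine sits on the ring's other double bond.

As drawn, from left to right, this step is a Diels-Alder reaction.

Two bonds form, C1-C3 and C6-C2. C7-C5 rises to a double bond, while C1-C7, C5-C6 and C3-C2 each drop to a single bond. In the endo transition state the reacting atoms form a ring of six atoms.

What might one foresee from these structures? The forecaster reasoned that the methoxy group would be a strong donor on the diene. It reasoned that the quinone should be an electron-poor partner. The forecaster concluded that this pairing would lower the barrier. Trading two pi bonds for two sigma bonds should release much energy. The forecaster thought that lost conjugation in the quinone and at the methoxy group should give some of that back.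

How high is the barrier? The setting, unless another is named: electronic energy, ωB97M-V/def2-TZVP//B3LYP-D3(BJ)/def2-SVP, the gas phase, with a barrier measured from the separated molecules. The calculation gives a barrier that comes to 10.1 kcal/mol in electronic energy above the separated molecules at ωB97M-V/def2-TZVP//B3LYP-D3(BJ)/def2-SVP in the gas phase. The blind forecast of 14.0 kcal/mol for the barrier in electronic energy above the separated molecules at ωB97M-V/def2-TZVP//B3LYP-D3(BJ)/def2-SVP in the gas phase proved 3.9 kcal/mol too high.

What does each further kind of energy make of the same saddle point? The zero-point correction yields a barrier that comes to 11.7 kcal/mol in electronic energy with zero-point energy above the separated molecules at ωB97M-V/def2-TZVP//B3LYP-D3(BJ)/def2-SVP in the gas phase. For enthalpy the calculation has a barrier that comes to 11.0 kcal/mol in enthalpy above the separated molecules at ωB97M-V/def2-TZVP//B3LYP-D3(BJ)/def2-SVP in the gas phase. Free energy brings a barrier that comes to 25.6 kcal/mol in free energy (harmonic, 1 atm) above the separated molecules at ωB97M-V/def2-TZVP//B3LYP-D3(BJ)/def2-SVP in the gas phase. Next comes a barrier that comes to 26.1 kcal/mol in free energy (low modes after Grimme, 1 atm) above the separated molecules at ωB97M-V/def2-TZVP//B3LYP-D3(BJ)/def2-SVP in the gas phase. The standard state of a free energy for dissolved molecules is the fixed reference concentration at which each species is counted, here a molar one in place of a fixed pressure. On that footing the saddle point has a barrier that comes to 23.7 kcal/mol in free energy (harmonic, 1 M) above the separated molecules at ωB97M-V/def2-TZVP//B3LYP-D3(BJ)/def2-SVP in the gas phase. The low-mode treatment there yields a barrier that comes to 24.2 kcal/mol in free energy (low modes after Grimme, 1 M) above the separated molecules at ωB97M-V/def2-TZVP//B3LYP-D3(BJ)/def2-SVP in the gas phase.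

From where is the count made? The complex of the two partners offers a second zero. Counted from there, the calculation finds a barrier that comes to 12.4 kcal/mol in electronic energy above the complex of the two partners at ωB97M-V/def2-TZVP//B3LYP-D3(BJ)/def2-SVP in the gas phase. The same zero carries a barrier that comes to 14.8 kcal/mol in free energy (low modes after Grimme, 1 atm) above the complex of the two partners at ωB97M-V/def2-TZVP//B3LYP-D3(BJ)/def2-SVP in the gas phase. How far apart do the two zeros lie? Counted from the complex of the two partners the barrier in electronic energy at B3LYP-D3(BJ)/def2-SVP in the gas phase is 7.0 kcal/mol higher than counted from the separated molecules. One caution: in a basis of this size each partner borrows the other's basis functions once the two are close, which lowers the complex and the transition state by a few kcal/mol against the separated molecules (basis-set superposition).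

Where does the step lead? The step ends with a reaction energy that comes to -41.0 kcal/mol in electronic energy between the separate, relaxed molecules of the two sides at ωB97M-V/def2-TZVP//B3LYP-D3(BJ)/def2-SVP in the gas phase. The blind forecast of -30.0 kcal/mol for the reaction energy in electronic energy between the separate, relaxed molecules of the two sides at ωB97M-V/def2-TZVP//B3LYP-D3(BJ)/def2-SVP in the gas phase proved 11.0 kcal/mol too high. The path closes with a reaction energy that comes to -37.7 kcal/mol in electronic energy between the minima at the two ends of the path at ωB97M-V/def2-TZVP//B3LYP-D3(BJ)/def2-SVP in the gas phase. A further figure is a reaction energy that comes to -31.0 kcal/mol in electronic energy between the minima at the two ends of the path at B3LYP-D3(BJ)/def2-SVP in the gas phase.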